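A: In `C1COC([C:1]2=[CH:2][CH:8]=[CH:4][C@H:9]2[SiH3:3])O1>>C1COC([C@@:1]2([SiH3:3])[CH:9]=[CH:4][CH:8]=[CH:2]2)O1`, Si3-C1 forms and Si3-C9 breaks.

B: Where do C1 and C9 stand in the molecule?

A: They are neighbours in a five-membered carbon ring that runs C1, C2, C8, C4, C9 and back to C1. C9 is the one saturated ring carbon of the reactant, and it bears the silyl group and one hydrogen. C1 bears the other ring, five-membered with two oxygens, through that ring's carbon between the oxygens.

B: So the silyl group shifts by one ring position, from C9 onto the substituted carbon next to it. What happens to the hydrogen on C9?

A: It stays on C9. C2, C8 and C4 each keep their one hydrogen too, and the silicon keeps its three. One bond forms and one breaks, and neither of them is a bond to hydrogen.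

B: C9 gives up a bond, then, and C1 takes one on. That leaves the double bonds to sort out.

A: C1-C2 and C8-C4 are the double bonds of the reactant as drawn. C1-C2 drops to a single bond and C8-C4 drops to a single bond, while C9-C4 rises to a double bond and C2-C8 rises to a double bond.

B: Where does that leave C1 and C9?

A: C1 ends as the saturated ring carbon of the product, with four single bonds: to C2, to C9, to the silicon and to the other ring. C9 ends as a ring carbon with one hydrogen and a double bond to C4. The carbon ring still has five atoms and two double bonds, and the ring with two oxygens is drawn alike on both sides.

B: And the connection between C1 and C9 itself?

A: It is drawn single on both sides.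

B: Then the drawn change is the silyl group on a new ring carbon and the double bonds in new positions.

A: Energies are electronic, at B3LYP-D3(BJ)/def2-SVP; the barrier is counted from the minimum at the reactant end of the path; each number in a solvent rests on single points at the gas-phase geometries and is set against the gas phase; 0.5 kcal/mol or less counts as about the same.

B: The calculation finds a barrier of 14.3 kcal/mol in the gas phase for the shift of Si3 from C9 to C1.

A: In the conductor-like model acetonitrile raises the barrier by 0.2 kcal/mol and toluene raises it by 0.1 kcal/mol: both count as about the same as in the gas phase.

B: In SMD acetonitrile raises the barrier by 0.2 kcal/mol and toluene raises it by 0.1 kcal/mol: both count as about the same as in the gas phase.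

A: The conductor-like model and SMD lie within 0.5 kcal/mol of each other in the barrier, for each solvent.

B: Charges are IAO charges.

A: The labelled atoms are Si3 and the ring carbons C1, C2, C8, C4 and C9 as drawn: at them Si3-C1 forms, Si3-C9 breaks, C9-C4 rises to a double bond, C2-C8 rises to a double bond, C1-C2 drops to a single bond and C8-C4 drops to a single bond.

B: At the transition state the labelled atoms bear 0.11 e more charge, signs aside, than at the reactant end of the path.

A: Of every 100 steps computed alike whose labelled atoms bear over 0.10 e more charge, signs aside, at the transition state, acetonitrile in the conductor-like model lowers the barrier in 64, leaves it about the same in 20 and raises it in 16: this step is one of the 20 with about the same barrier; in SMD acetonitrile leaves this step's barrier about the same.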